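Which bonds have to be made and broken in `C[NH:6][CH:1](C)[CH2:3]O.[NH:5]=[CH2:7]>>C/[N:6]=[CH:1]/C.O[CH2:3][CH2:7][NH2:5]`, and how high is the barrier of this step?

C3-C7 and N5-H6 have to be made, and C3-C1 and H6-N6 have to be broken. The steps classed with this one are steps that start from two molecules, taken from a public data set and computed anew; they share one pattern of bonds with it: a carbon-carbon bond forms, a hydrogen-nitrogen bond forms, a carbon-carbon bond breaks, a hydrogen-nitrogen bond breaks, a carbon-nitrogen single bond becomes a double bond and a carbon-nitrogen double bond becomes a single bond. The class takes in which changing bonds share an atom and leaves out all else in a structure; in size the members go up to 10 non-hydrogen atoms.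

Take the two molecules in turn. The molecule `C[NH:6][CH:1](C)[CH2:3]O` is an amino alcohol. Its N6 is a secondary amine nitrogen bearing a methyl group, the hydrogen H6 and C1. C1 bears a methyl group, one hydrogen and C3, and C3 is a methylene carbon that carries the hydroxyl group. The other molecule, `[NH:5]=[CH2:7]`, is an imine: C7 is a methylene end, double-bonded to N5, and N5 bears one hydrogen.

In the same step, C1-N6 rises to a double bond and C7-N5 drops to a single bond. At the saddle point the reacting atoms C1, C3, C7, N5, H6 and N6 form a ring of six atoms. The imine `C/[N:6]=[CH:1]/C` has C1 bearing a methyl group and one hydrogen, and N6 bearing a methyl group. In `O[CH2:3][CH2:7][NH2:5]` the new C3-C7 bond joins the carbon with the hydroxyl group to C7, which now bears N5, and N5 is an amino nitrogen bearing the former H6 and one further hydrogen.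

The two barriers told here count from the separated molecules; in this class two molecules meet at the saddle point; all at B3LYP-D3(BJ)/def2-SVP in the gas phase, the geometries and harmonic frequencies too. To the electronic barrier is added the change in zero-point energy, the energy that a molecule's vibrations keep even at absolute zero. The electronic barrier of this step, 65.6 kcal/mol, becomes 62.6 kcal/mol with zero-point energy: the correction amounts to -3.0 kcal/mol. In the 91 steps counted for this class the median correction is -1.6 kcal/mol, four in five from -3.0 kcal/mol to -0.1 kcal/mol; this step's correction lies at the lower end of that range. On a further step of the class take 1.6 kcal/mol off the electronic barrier and keep a margin of 1.5 kcal/mol: that held in at least four of five counted steps. Here: 64.0 kcal/mol with the median correction, 62.6 kcal/mol by the calculation: 1.4 kcal/mol apart, inside the margin. With the geometries unchanged, a better level, ωB97M-V/def2-TZVP, gives this step an electronic barrier of 77.0 kcal/mol.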